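The four-membered ring of `C[Si](C)(C)[C@@H:3]1[C:2](=O)[CH:5]=[C:4]1OC(F)(F)F` holds a trimethylsilyl group on C3, a carbonyl oxygen on C2 and a trifluoromethoxy group on C4, and C5 carries a hydrogen. C3 stands between the carbonyl carbon C2 and C4, while C4 and C5 share the ring double bond. The step as drawn is `C[Si](C)(C)[C@@H:3]1[C:2](=O)[CH:5]=[C:4]1OC(F)(F)F>>C[Si](C)(C)/[CH:3]=[C:4](\OC(F)(F)F)[CH:5]=[C:2]=O`.

As drawn, from left to right, this step is an electrocyclic ring opening of a cyclobutenone to a vinylketene.

What changes in the bonds? On the right-hand side C2-C3 is lost, C4-C3 rises to a double bond and C2-C5 rises to a double bond, while C5-C4 drops to a single bond. No new bond forms between atoms that were apart. The ring is open, and C2 ends as the central carbon of the ketene.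

How hard should the opening be, judged from the structures alone? The forecaster reasoned that the silyl group on C3 should make C2-C3 more willing to break. It expected a mild lowering of the barrier from that group. And how should the two sides compare? The forecaster reasoned that the four-membered ring would be traded for a less stable ketene. It judged that the two sides should be roughly balanced, and it expected the reaction to run slightly downhill.

How high is the climb, then? What follows is electronic energy at ωB97M-V/def2-TZVP on geometries from B3LYP-D3(BJ)/def2-SVP in the gas phase wherever nothing else is named, with each barrier counted from the reactant at its lowest located minimum. For this opening the calculation gives a barrier in electronic energy above the reactant at its lowest located minimum at ωB97M-V/def2-TZVP//B3LYP-D3(BJ)/def2-SVP in the gas phase that comes to 25.3 kcal/mol. The blind forecast of 27.0 kcal/mol for the barrier in electronic energy above the reactant at its lowest located minimum at ωB97M-V/def2-TZVP//B3LYP-D3(BJ)/def2-SVP in the gas phase was 1.7 kcal/mol too high, which counts as a hit.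

Does that figure change with the kind of energy? Zero-point energy is the vibrational energy that a molecule keeps even in its lowest state. With zero-point energy included, the opening shows a barrier in electronic energy with zero-point energy above the reactant at its lowest located minimum at ωB97M-V/def2-TZVP//B3LYP-D3(BJ)/def2-SVP in the gas phase that comes to 23.7 kcal/mol. Enthalpy brings a barrier in enthalpy above the reactant at its lowest located minimum at ωB97M-V/def2-TZVP//B3LYP-D3(BJ)/def2-SVP in the gas phase that comes to 23.7 kcal/mol. The harmonic treatment of free energy brings a barrier in free energy (harmonic, 1 atm) above the reactant at its lowest located minimum at ωB97M-V/def2-TZVP//B3LYP-D3(BJ)/def2-SVP in the gas phase that comes to 23.8 kcal/mol. A change of standard state gives a barrier in free energy (harmonic, 1 M) above the reactant at its lowest located minimum at ωB97M-V/def2-TZVP//B3LYP-D3(BJ)/def2-SVP in the gas phase that comes to 23.8 kcal/mol. The low modes after Grimme are next, with a barrier in free energy (low modes after Grimme, 1 atm) above the reactant at its lowest located minimum at ωB97M-V/def2-TZVP//B3LYP-D3(BJ)/def2-SVP in the gas phase that comes to 23.8 kcal/mol. The same treatment at the other standard state yields a barrier in free energy (low modes after Grimme, 1 M) above the reactant at its lowest located minimum at ωB97M-V/def2-TZVP//B3LYP-D3(BJ)/def2-SVP in the gas phase that comes to 23.8 kcal/mol.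

From where is the barrier counted? Each figure so far starts at the reactant's lowest minimum. The path has a starting point of its own, and there the count yields a barrier in electronic energy above the minimum at the reactant end of the path at ωB97M-V/def2-TZVP//B3LYP-D3(BJ)/def2-SVP in the gas phase that comes to 25.1 kcal/mol.

Where does the step lead? The path ends with a reaction energy of 0.8 kcal/mol in electronic energy between the minima at the two ends of the path at ωB97M-V/def2-TZVP//B3LYP-D3(BJ)/def2-SVP in the gas phase. The other level shows a reaction energy of -1.5 kcal/mol in electronic energy between the minima at the two ends of the path at B3LYP-D3(BJ)/def2-SVP in the gas phase. The calculation also has a reaction energy of 0.5 kcal/mol in electronic energy between the separate, relaxed molecules of the two sides at ωB97M-V/def2-TZVP//B3LYP-D3(BJ)/def2-SVP in the gas phase. The blind forecast of -4.0 kcal/mol for the reaction energy in electronic energy between the separate, relaxed molecules of the two sides at ωB97M-V/def2-TZVP//B3LYP-D3(BJ)/def2-SVP in the gas phase was 4.5 kcal/mol too low.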